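`CC(C)(C)O[C:8]1=[CH:3][CH2:1][S:4][CH:7]=[CH:9]1>>CC(C)(C)O/[C:8]([CH:3]=[CH2:1])=[CH:9]/[CH:7]=[S:4]`

`[CH:8]1=[CH:3][CH2:1][S:4][CH:7]=[CH:9]1>>[CH:8](/[CH:3]=[CH2:1])=[CH:9]/[CH:7]=[S:4]`

The pair shown is made of two reactions of a single class: from left to right as drawn, a six-electron ring opening of a 2H-thiopyran, in which the bond from sulfur to the saturated ring carbon breaks, to an open-chain thiocarbonyl compound with a cis middle double bond each time.

What stays the same in both reactions: a six-membered sulfur ring on the left-hand side, an open chain on the right-hand side, and the same labelled atoms carrying the change. Ring sequence on the left: S4, C1, C3, C8, C9, C7, with C7 bonded back to S4. C1 is the saturated carbon; C3-C8 and C9-C7 are the double bonds. Chain sequence on the right: S4, C7, C9, C8, C3, C1, with S4 at one end and a methylene end at C1. Bond by bond, for both members: S4-C1 breaks. S4-C7 rises to a double bond, C1-C3 rises to a double bond, and C8-C9 rises to a double bond. C3-C8 drops to a single bond, and C9-C7 drops to a single bond.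

The one changed group sits on C8: a tert-butoxy group, bonded through its oxygen, in the tert-butoxy member, and a hydrogen in the hydrogen member. On each side, C8 is an atom whose bonds change: it belongs to both C3-C8 and C8-C9. The breaking bond S4-C1 does not touch C8: on each side, C1 is two bonds from C8 and S4 is three.

The same structures, those optimised in the gas phase, are used in both media; either member's reaction energy is a difference between the reactant and the product, each at its lowest located minimum: right-hand side less left-hand side; neither the kind of energy nor the level changes: each number is an electronic reaction energy at B3LYP-D3(BJ)/def2-SVP; lower means more negative or less positive, and a lower member is named only where the two differ by more than 1.0 kcal/mol.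

The reaction energies in the gas phase are 9.0 kcal/mol (the tert-butoxy member) and 12.9 kcal/mol (the hydrogen member): a difference of 3.9 kcal/mol, and the tert-butoxy member lies lower.

In a conductor-like polarizable continuum model of toluene the reaction energy of the tert-butoxy member is 7.8 kcal/mol and that of the hydrogen member 12.2 kcal/mol; the tert-butoxy member's reaction energy is the lower of the two, by 4.4 kcal/mol.

On paper, the hydrogen member's reaction forwards and the tert-butoxy member's backwards add up to an exchange, whose energy is the hydrogen member's reaction energy less the tert-butoxy member's.

The step from the gas phase to the conductor-like model of toluene changes the reaction energy of the tert-butoxy member by -1.2 kcal/mol and that of the hydrogen member by -0.7 kcal/mol; with its sign, the difference is +3.9 kcal/mol before and +4.4 kcal/mol after the change, 0.5 kcal/mol apart.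

The count for this class covers 222 pairs built from 205 reactions: a pair's difference changes by a median of 0.3 kcal/mol, against 0.7 kcal/mol for a reaction energy alone, both as sizes; in eight pairs out of ten the change is 0.6 kcal/mol or less; ranking is possible in the gas phase for 181 pairs: in the conductor-like model of toluene the ranking comes out the same in 177, opposite in none, too close to call in 4; this pair is part of that count.

If a further pair from the class is to be judged, no correction is applied: the difference in the gas phase is taken over in the conductor-like model of toluene, and eight times out of ten that misses by 0.6 kcal/mol or less; the lower member stays the lower in 177 of 181 pairs that can be ranked; for a single reaction energy the median shift is 0.7 kcal/mol, two times the difference's 0.3 kcal/mol or more; agreement between the two settings is counted; the accuracy of the continuum model is a separate matter.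

This pair: a change of 0.5 kcal/mol in the difference, within the 0.6 kcal/mol that covers eight pairs in ten; and the tert-butoxy member keeps the lower reaction energy from the gas phase to the conductor-like model of toluene.

How often such an estimate holds was counted on some computed cases of the class; for further cases it may hold less often.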